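The bonds to be made and broken stand in the drawing `N#CC[C:4](CC#N)=[O+:9][O-:5].CC[OH:6]>>CC[O:6][C:4](CC#N)(CC#N)[O:9][OH:5]`: C4-O6 and O5-H6 form, and O6-H6 breaks. As drawn, from left to right, this step is an addition of the O-H bond of a single water or alcohol molecule across a carbonyl oxide, computed in the gas phase. The carbonyl oxide `N#CC[C:4](CC#N)=[O+:9][O-:5]` has C4 doubly bonded to O9, and O9 singly bonded to the terminal oxygen O5. O9 carries a formal positive charge and O5 a formal negative charge. C4 also bears two identical cyanomethyl groups, each a methylene carbon joined to a cyano group, and it carries no hydrogen. The alcohol is ethanol, `CC[OH:6]`, whose O6 holds an ethyl group and H6. The product is `CC[O:6][C:4](CC#N)(CC#N)[O:9][OH:5]`, in which O6 is joined to C4 through the new bond and stands as an ethoxy oxygen. H6 passes from O6 to O5, and O9, O5 and H6 make up a hydroperoxy group on C4. C4-O9 drops to a single bond. C4 now has four single bonds, to O6, to O9 and to the two methylene carbons. The product carries no formal charges. One set of geometries, optimised at B3LYP-D3(BJ)/def2-SVP, serves both levels; the comparison is of electronic energies in the gas phase; a reaction energy is the difference between the separate, relaxed molecules of the two sides. The reaction energy of this step is -47.4 kcal/mol at B3LYP/def2-SVP, -53.0 kcal/mol at B3LYP-D3(BJ)/def2-SVP: the reaction energy shifts by -5.6 kcal/mol. In this class, with 124 steps counted, the same change of level shifts the reaction energy by -4.9 kcal/mol in the median, by -6.9 kcal/mol to -2.9 kcal/mol in eight of ten; this step, one of those counted, lies inside that span. On a further step of the class, the estimate of the reaction energy at B3LYP-D3(BJ)/def2-SVP is the value at B3LYP/def2-SVP less 4.9 kcal/mol, usually to within 2.0 kcal/mol (how far that span reaches from its median); such a margin covers the move from one level to the other and says nothing of the error left at the second. For this step the rule yields -47.4 kcal/mol less 4.9 kcal/mol, that is -52.3 kcal/mol, where B3LYP-D3(BJ)/def2-SVP gives -53.0 kcal/mol; the two values lie 0.7 kcal/mol apart, inside the margin; taken over unchanged, the value at B3LYP/def2-SVP would lie 5.6 kcal/mol from the one at B3LYP-D3(BJ)/def2-SVP.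

How often such an estimate holds was counted on some computed cases of the class; for further cases it may hold less often.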